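Two bonds have to break in `N#Cc1ccc([C@@:8]2(C(F)(F)F)[CH2:6][C:5](=O)[O:2]2)cc1>>N#Cc1ccc([C:8](C(F)(F)F)=[CH2:6])cc1.O=[C:5]=[O:2]`: C6-C5 breaks, and C8-O2 breaks. No pair of atoms that is unbonded on the left is bonded on the right. C6-C8 rises to a double bond, and O2-C5 rises to a double bond. As drawn, from left to right, this step is a loss of carbon dioxide from a beta-lactone ([2+2] cycloreversion to an alkene). The reactant `N#Cc1ccc([C@@:8]2(C(F)(F)F)[CH2:6][C:5](=O)[O:2]2)cc1` contains a four-membered ring of C8, C6, C5 and O2. C5 is the carbonyl carbon of the lactone: it bears a double-bonded oxygen outside the ring and single bonds to the ring oxygen O2 and to C6. O2 links C5 to C8. C6 is a methylene group with two hydrogens, placed between C5 and C8. C8 carries no hydrogen. Its four different substituents are O2, C6, a trifluoromethyl group and a phenyl ring with a cyano group in the para position, and its configuration is drawn as a defined stereocentre. The right-hand side consists of two separate neutral molecules. The alkene `[CH2:6]=[C:8](c1ccc(C#N)cc1)C(F)(F)F` has its double bond between C8 and C6: C6 is a terminal methylene end, while C8 bears the trifluoromethyl group and the para-cyanophenyl ring and is no stereocentre. The second product, carbon dioxide `O=[C:5]=[O:2]`, has C5 as its central atom, double-bonded to O2 and to the oxygen that was the carbonyl oxygen of the lactone. No atom in the drawing of either side bears a formal charge outside the cyano group's neutral triple bond. Reaction energies are differences between the separate, relaxed molecules of the two sides; the geometries come from B3LYP-D3(BJ)/def2-SVP and stay the same at both levels; electronic energies in the gas phase are used throughout. The reaction energy of this step is -10.8 kcal/mol at B3LYP-D3(BJ)/def2-SVP, -17.3 kcal/mol at B3LYP-D3(BJ)/def2-TZVP, a shift of -6.5 kcal/mol. In this class, with 172 steps counted, the same change of level shifts the reaction energy by -6.0 kcal/mol in the median, by -6.7 kcal/mol to -5.1 kcal/mol in eight of ten; this step is among those counted and lies inside that span. For a further step in this class, take 6.0 kcal/mol off the value at B3LYP-D3(BJ)/def2-SVP, and the result estimates that step's reaction energy at B3LYP-D3(BJ)/def2-TZVP, with a margin of 0.9 kcal/mol, that span's farthest reach from its median; that margin is on the change of level alone. Worked on this step, -10.8 kcal/mol less 6.0 kcal/mol makes -16.8 kcal/mol; the calculation at B3LYP-D3(BJ)/def2-TZVP has -17.3 kcal/mol, a gap of 0.5 kcal/mol, inside the margin; if the 6.0 kcal/mol is left out, the gap comes to 6.5 kcal/mol.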